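How far can I get with this step from the structures alone, and how high is its barrier: `C[Se@@:2](=[O:5])[C:7](C)(C)[CH2:8]c1ccco1>>C[Se:2][OH:5].C[C:7](C)=[CH:8]c1ccco1`?

Seeing these structures, the forecaster reasoned that O5 would reach across to pull H8 off C8 and that C7-Se2 would break in the same motion. As drawn, from left to right, this step is a selenoxide syn elimination.

Read the drawing slowly with me. On the left, Se2 carries a methyl group, O5 and C7. C7 carries two methyl groups and C8, and C8 carries the furyl ring and two hydrogens, of which H8 is one. On the right, the former H8 sits on O5 in `C[Se:2][OH:5]`, and C7 and C8 share a double bond in `C[C:7](C)=[CH:8]c1ccco1`. Read across, H8-O5 forms, H8-C8 and C7-Se2 break, Se2-O5 drops to a single bond, and C8-C7 rises to a double bond.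

Next come the groups. The forecaster reasoned that the two methyl groups on C7 would stabilise the partial positive character growing there as C7-Se2 loosened. It reasoned that the furyl ring on C8 would make H8 more acidic, since the emerging alkene would be conjugated with that ring. The forecaster concluded that both groups should ease the step.

The transition state comes next. The forecaster expected the proton transfer to be roughly midway there, with H8-C8 clearly stretched. It pictured C7-Se2 as the softer and longer bond, and it expected that bond to be stretched as well. It reasoned that both cleavages would be partway along and that the alkene would be only partly formed. The forecaster concluded that the transition state would be central.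

Now to the calculation, one thing at a time. It locates a saddle point with a single imaginary frequency of 994i cm-1, and the path has a single stage.

Begin with the hydrogen on its way across. It starts out with H8-C8 at 1.11 Å at the reactant end of the path, and the saddle point has H8-C8 at 1.32 Å at the transition state. The forecast of 1.35 Å for H8-C8 was 0.03 Å too long, which counts as a hit. On the oxygen side, the saddle point has H8-O5 at 1.31 Å, and the path ends with H8-O5 at 0.97 Å at the product end of the path.

Now look at selenium. The path opens with C7-Se2 at 2.06 Å at the reactant end of the path and arrives at C7-Se2 at 2.46 Å at the transition state. The forecast of 2.30 Å for C7-Se2 was 0.16 Å too short.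

How do these atoms lie and move at the saddle point? The optimised structure has an angle H8-C8-C7-Se2 of -10° at the transition state. H8-O5 makes up 52% of the stretching of the three forming and breaking bonds in the imaginary mode, and H8-C8 makes up 47% of the stretching of the three forming and breaking bonds in the imaginary mode. C7-Se2 makes up 0% of the stretching of the three forming and breaking bonds in the imaginary mode.

The next question needs one convention. The bond orders are of Wiberg's kind, in the IAO basis and the charges are IAO charges, at B3LYP-D3(BJ)/def2-SVP. The computed saddle point has H8-O5 with a bond order of 0.39 at the transition state and C8-C7 with a bond order of 1.22. The bond order of H8-C8 at the transition state, 0.50, and that of C7-Se2, 0.46, are about the same. H8-O5 stands at 44% of its change in bond order at the transition state, H8-C8 stands at 46% of its change in bond order, and C7-Se2 stands at 41% of its change in bond order. The three forming and breaking bonds have made 43% of their change in bond order on average. For the two bonds to the moving hydrogen, H8-C8 and H8-O5 are about equally far along at the transition state, and along the path H8-C8 and H8-O5 change together. On the look of the whole saddle point, the blind forecast that the transition state would be central holds: this is a central transition state.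

That leaves the energy of the step. What follows is free energy (harmonic, 1 M) at ωB97M-V/def2-TZVP on geometries from B3LYP-D3(BJ)/def2-SVP in the gas phase, with each barrier counted from the minimum at the reactant end of the path, wherever nothing else is named. For the whole step the calculation finds a reaction energy of -14.1 kcal/mol between the minima at the two ends of the path, in free energy (harmonic, 1 M) at ωB97M-V/def2-TZVP//B3LYP-D3(BJ)/def2-SVP in the gas phase. The climb to the saddle point is the last thing to look at. Level after level on the same structures (the saddle point and the minima on both sides, from B3LYP-D3(BJ)/def2-SVP), the barrier in free energy (harmonic, 1 M) above the minimum at the reactant end of the path in the gas phase reads 10.0 kcal/mol at B3LYP-D3(BJ)/def2-SVP, 11.9 kcal/mol at B3LYP/6-31G(d), 15.6 kcal/mol at M06-2X/6-31G(d), 16.5 kcal/mol at M06-2X/def2-TZVP and 17.7 kcal/mol at ωB97M-V/def2-TZVP. The blind forecast of 17.0 kcal/mol for the barrier in free energy (harmonic, 1 M) above the minimum at the reactant end of the path at ωB97M-V/def2-TZVP//B3LYP-D3(BJ)/def2-SVP in the gas phase was 0.7 kcal/mol too low, which counts as a hit.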